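`c1([nH]c(c(-n2c(Cl)c(Cl)cc2C(c2c(OC[CH:3]=[CH2:1])[c:7]c(cc2)C=C)=O)c1Cl)C(=O)c1c(O)cc(C=C)cc1)Cl`

The bond to account for is C3-C7, and the drawing is this: `c1([nH]c(c(-n2c(Cl)c(Cl)cc2C(c2c(OC[CH:3]=[CH2:1])[c:7]c(cc2)C=C)=O)c1Cl)C(=O)c1c(O)cc(C=C)cc1)Cl>>c1(Cl)c(c(c([nH]1)C(c1ccc(C=C)cc1O)=O)-n1c(c(cc1C(=O)c1ccc(C=C)[c:7]2[C@@H:3](COc12)[CH2:1])Cl)Cl)Cl`. C3-C7 forms, and no bond is drawn as breaking. C1-C3 is a double bond in the reactant and becomes single in the product. What happens here is an attack of an aryl radical on an allyl group that makes a five-membered ring.

What sits at the reacting atoms? C7 is a ring carbon with an open valence, flanked by the ring carbon that carries the ether oxygen and the ring carbon that carries a vinyl group. C3 is the inner carbon of the allyl double bond, joined to the methylene next to that oxygen, and C1 is the terminal methylene. In the product C3 is a ring member and C1 is a methylene radical attached to it. The rest of the molecule, chlorinated rings included, holds neither of these two bonds.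

What has to be known about the transition state? How close are C3 and C7 there, and how much has the double bond between C1 and C3 changed? The saddle point has C3-C7 of length 2.33 Å in the transition state, beside a C1-C3 length of 1.34 Å in the transition structure. For comparison, the reactant has C1-C3 at 1.33 Å at the start of the path. The product has C1-C3 measuring 1.48 Å at the end of the path, beside C3-C7 of length 1.52 Å at the product end of the path.

That leaves the energies, and they need a stated basis. Here, barriers count from the minimum on the reactant side, in gas-phase free energy (low modes treated after Grimme, 1 atm and 298 K). The origin of coordinates and energies is OrbMol v2, which is a neural network potential. How high is the climb? The step has a barrier of 2.3 kcal/mol. And where does the step finish? Its balance is a reaction energy of -32.9 kcal/mol between the minima at either end. One initial conformer lies behind the barrier. The potential approximates ωB97M-V with def2-TZVPD.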